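The fluoro member is drawn as `CO[c:6]1[cH:4][cH:3]o[cH:1]1.FC[CH:5]=[O:9]>>CO[C:6]1=[CH:4][C@@H:3]2O[C@H:1]1[O:9][C@H:5]2CF`. The furan `CO[c:6]1[cH:4][cH:3]o[cH:1]1` carries its methoxy group on C6, a ring carbon bonded to C1 and to C4. C1 and C3, the ring carbons on which the new bonds form, each bear a hydrogen. The aldehyde `[O:9]=[CH:5]CF` brings C5, the carbonyl carbon, and O9, the carbonyl oxygen. The carbon attached to C5 bears a fluorine here, and in the other member, `COC(=O)OC[CH:5]=[O:9]`, it bears a methoxycarbonyloxy group. That is the one change: it sits next to C5, an atom at which a new bond forms, and the furan is identical in both reactions. Two bonds form, C3-C5 and C1-O9, and they give the bridged bicycle `CO[C:6]1=[CH:4][C@@H:3]2O[C@H:1]1[O:9][C@H:5]2CF`. In the ring, C4-C6 rises to a double bond, while C3-C4 and C6-C1 drop to single bonds; C5-O9 also drops to a single bond.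

From the structures one would expect the methoxy group to make the furan electron-rich, and the reaction should be driven by donation from the furan into the aldehyde. Anything that made C5 more electrophilic should reduce the barrier. Both varied groups were expected to pull electron density through the bonds. The forecaster argued that a fluorine should pull harder than a carbonate oxygen. It reasoned that this oxygen would also give some density back to its own carbonyl. The fluoro aldehyde should thus be the better electrophile. The forecaster judged the fluoromethyl group smaller than the carbonate-bearing arm, which would lose some conformational freedom on approach. The forecaster concluded that the fluoro member would have the lower barrier by a margin that it named.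

Here the level is ωB97M-V/def2-TZVP//B3LYP-D3(BJ)/def2-SVP in the gas phase, energies are told in electronic energy and a barrier is measured from the separated molecules, save where something else is named. On the order of the two barriers, the blind forecast that the fluoro member would have the lower barrier holds: the barrier in electronic energy above the separated molecules at ωB97M-V/def2-TZVP//B3LYP-D3(BJ)/def2-SVP in the gas phase for the fluoro member, 20.9 kcal/mol, is lower than that for the methoxycarbonyloxy member, 22.0 kcal/mol. The blind forecast of 1.5 kcal/mol for the gap by which the fluoro member would lie below the other, both barriers taken in electronic energy above the separated molecules at ωB97M-V/def2-TZVP//B3LYP-D3(BJ)/def2-SVP in the gas phase, came out 0.4 kcal/mol too large, which counts as a hit. As a difference between the two members, the barrier in electronic energy above the separated molecules at ωB97M-V/def2-TZVP//B3LYP-D3(BJ)/def2-SVP in the gas phase of the methoxycarbonyloxy member lies 1.1 kcal/mol above that of the fluoro member.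

What remains is the shape of each saddle point. Each transition state is exo, with the reacting atoms in a ring of six atoms. The bond orders are of Wiberg's kind, in the IAO basis and the charges are IAO charges, at B3LYP-D3(BJ)/def2-SVP. The varied group stands beside C5. The bond to ask about next is C3-C5, and then C1-O9. At the transition state of the fluoro member, C3-C5 is further along than C1-O9, and at the transition state of the methoxycarbonyloxy member, C3-C5 is further along than C1-O9. Along the path, the transition state is central in both members. The two members are about the same in the C3-C5 distance, the C1-O9 distance, the charge on C3, the charge on C1, the charge on C5 and the charge on O9, all at the transition state.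

As for where the step ends, the reaction energy in electronic energy between the separate, relaxed molecules of the two sides at ωB97M-V/def2-TZVP//B3LYP-D3(BJ)/def2-SVP in the gas phase for the fluoro member, -7.5 kcal/mol, and that for the methoxycarbonyloxy member, -6.7 kcal/mol, are about the same. One other pair of barriers remains to be set beside the first: the barrier in electronic energy above the separated molecules at B3LYP-D3(BJ)/def2-SVP in the gas phase for the methoxycarbonyloxy member, 19.8 kcal/mol, is higher than that for the fluoro member, 18.1 kcal/mol.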